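`C[C:6]1(C)[CH:1]=[C:3](c2ccc(C#N)cc2)[CH:9]=[CH:5][S:4]1`

Two methyl groups sit on C6, the saturated ring carbon bonded to S4. Next to C6 stands C1, which carries one hydrogen and is drawn double to C3. C3 bears an aryl ring with a cyano group opposite the point of attachment. C9 and C5 share the second drawn double bond of the ring, and C5 is the carbon on the other side of S4. The ring as drawn counts six atoms.

The drawing gives the change: `C[C:6]1(C)[CH:1]=[C:3](c2ccc(C#N)cc2)[CH:9]=[CH:5][S:4]1>>C[C:6](C)=[CH:1]/[C:3](c1ccc(C#N)cc1)=[CH:9]\[CH:5]=[S:4]`. The step drawn here, read from left to right, is a six-electron ring opening of a 2H-thiopyran, in which the bond from sulfur to the saturated ring carbon breaks, to an open-chain thiocarbonyl compound with a cis middle double bond. S4-C6 breaks. C6-C1, C3-C9 and S4-C5 each rise to a double bond in the drawing, while C1-C3 and C9-C5 each drop to a single bond.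

What can the drawing alone promise? The forecaster reasoned that six electrons would shift in one cyclic transition state, so the step should run in a single stage. It reasoned that a carbon-sulfur double bond would be weak, so the open chain should sit above the ring. The forecaster concluded that a step this uphill should have a transition state resembling the open chain, and that it should lie late. The forecaster thought the two methyl groups on C6 would lower the barrier. It expected the aryl group at C3 to have a secondary effect. The forecaster assumed that sulfur rings would have a greater barrier than their oxygen analogues, and it judged the barrier from that comparison.

Barriers are counted from the minimum at the reactant end of the path; unless something else is named they are given in electronic energy, in the gas phase, at B3LYP-D3(BJ)/def2-SVP. The charges are IAO charges and the bond orders are of Wiberg's kind, in the IAO basis.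

Where does S4-C6 stand near the start of the stretch? At 3% of the stretch of the path in which the bonds change the electronic energy at B3LYP-D3(BJ)/def2-SVP in the gas phase is 5.2 kcal/mol above the minimum at the reactant end of the path, with S4-C6 at 2.01 Å (bond order 0.88). At which point has S4-C6 come to the midway mark of its change? S4-C6 reaches half of its change at 49% of the stretch of the path in which the bonds change. And what is left of S4-C6 by the middle of the stretch? At 51% of the stretch of the path in which the bonds change the electronic energy at B3LYP-D3(BJ)/def2-SVP in the gas phase is 20.8 kcal/mol above the minimum at the reactant end of the path, with S4-C6 at 2.49 Å (bond order 0.45). At 51% of that stretch the path is not yet at its end: the energy there lies 3.5 kcal/mol above the minimum at the product end of the path. The step carries a reaction energy in electronic energy between the minima at the two ends of the path at B3LYP-D3(BJ)/def2-SVP in the gas phase that comes to 17.3 kcal/mol.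

Where along the stretch does the saddle point stand? The transition state comes at 66% of the stretch of the path in which the bonds change. On its place along the path, the blind forecast that the transition state would be late holds: judged by how far the bond change has come at the transition state, 74% (under 40% early, over 60% late), the transition state is late; the per cent of the stretch says where it lies on the way, which is another measure.

How high is that saddle point? The calculation gives a barrier in electronic energy above the minimum at the reactant end of the path at ωB97M-V/def2-TZVP//B3LYP-D3(BJ)/def2-SVP in the gas phase that comes to 30.3 kcal/mol. Beside it stands a barrier in electronic energy above the minimum at the reactant end of the path at B3LYP-D3(BJ)/def2-SVP in the gas phase that comes to 21.7 kcal/mol. The blind forecast of 30.0 kcal/mol for the barrier in electronic energy above the minimum at the reactant end of the path at B3LYP-D3(BJ)/def2-SVP in the gas phase lies 8.3 kcal/mol over the calculated value.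

How many stages does the path run through, with S4-C6 and its neighbouring bonds all in motion? The blind forecast that the path would run in one stage holds: along the path the bonds change in one stage.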